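Which bonds change in the step `Fc1ccccc1[NH2+:4][BH3-:6].C/[CH:9]=[N:2]/C>>Fc1ccccc1[NH:4][BH2:6].C[CH2:9][NH:2]C`, and how high is its barrier in each calculation?

H4-N2 and H6-C9 have to form, and H4-N4 and B6-H6 have to break. That makes two new bonds to hydrogen and two lost bonds to hydrogen, and in the same step C9-N2 drops to a single bond.

The left side of the arrow shows where each atom starts. In `Fc1ccccc1[NH2+:4][BH3-:6]`, N4 carries a benzene ring of six carbons, H4 and one further hydrogen, and it is joined to B6, which carries H6 and two further hydrogens. As drawn, N4 bears a formal positive charge and B6 a formal negative charge. The fluorine stands on the ring carbon next to the one that bears N4. The other reactant, `C/[CH:9]=[N:2]/C`, has a methyl group and one hydrogen on C9 and a methyl group on N2, and it shows no formal charge.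

The right side shows where each atom ends. H4 leaves N4 and ends on N2, while H6 leaves B6 and ends on C9. In `C[CH2:9][NH:2]C`, C9 carries its methyl group, its original hydrogen and the former H6, and N2 carries its own methyl group and the former H4. In `Fc1ccccc1[NH:4][BH2:6]`, N4 keeps the ring and one hydrogen, B6 keeps two hydrogens, and neither atom shows a formal charge. B6-N4 is drawn as a single bond on both sides of the arrow.

H6 and H4 start on the bonded pair B6 and N4 and arrive on the bonded pair C9 and N2. These two hydrogens are the only atoms that change molecule, and no bond forms between the heavy atoms of the two reactants.

Each number in a solvent rests on single points at the gas-phase geometries, in electronic energy at B3LYP-D3(BJ)/def2-SVP, and is set against the gas phase; the barrier is counted from the complex of the two partners; up to 0.5 kcal/mol counts as about the same. In the calculation, the step has a barrier of 17.2 kcal/mol in the gas phase. With the conductor-like model, acetonitrile lowers the barrier by 1.6 kcal/mol; toluene lowers it by 0.7 kcal/mol. With SMD, acetonitrile lowers the barrier by 2.2 kcal/mol; toluene lowers it by 0.5 kcal/mol: the second counts as about the same as in the gas phase. For acetonitrile SMD leaves the barrier 0.6 kcal/mol below the conductor-like model's, the larger of the two gaps between the models. Charges are IAO charges. As drawn, the named atoms are N4 and B6 of the reactant that bears the ring, H4 on N4, H6 on B6, and C9 and N2 of the carbon-nitrogen double bond; at them H4-N4 and B6-H6 break, H4-N2 and H6-C9 form, and C9-N2 drops to a single bond. Signs aside, the named atoms bear about as much charge at the transition state as at the reactant end of the path. In every 100 steps computed alike whose named atoms bear about as much charge, signs aside, at the transition state, acetonitrile in the conductor-like model lowers the barrier in 46, raises it in 18 and leaves it about the same in 36: this step belongs to the 46 with the lower barrier; in SMD acetonitrile lowers this step's barrier.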